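Let us start with what the drawing shows. The reactant is `C=[CH:6][N+:8](=C)/C(O)=[C-:7]/C`. N8 carries the formal positive charge and holds three carbon groups: a vinyl group attached through C6, a methylene group joined by a double bond, and the carbon that bears the hydroxyl group. That hydroxyl-bearing carbon is doubly bonded to C7, and C7 carries the formal negative charge and a methyl group. C6 and C7 are linked through N8 and the hydroxyl carbon, with plus and minus drawn within the same chain.

Now the product, `C=[CH:6]/[C:7](C)=C(/O)[N:8]=C`. The vinyl group has left the nitrogen and sits on C7. We read the step as a shift of the vinyl group: C7-C6 forms and C6-N8 breaks, in the same step. N8 ends up neutral, still doubly bonded to its methylene group, and C7 ends up neutral with the methyl group, the vinyl group and its double bond to the hydroxyl carbon. Both formal charges are gone.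

The saddle point and the minima on either side of it are optimised at B3LYP-D3(BJ)/def2-SVP in the gas phase, and every other level we look at is a single point on those structures. That leaves us with questions for the whiteboard. How high is the barrier for moving the vinyl group across? And how much does that number depend on the level we quote it at?

We write the convention at the top of the board: what follows is electronic energy at B3LYP-D3(BJ)/def2-SVP in the gas phase wherever nothing else is named, with each barrier counted from the minimum at the reactant end of the path.

We take the shifts and then the barriers themselves, and we begin with the dispersion term. Here, at B3LYP-D3(BJ)/def2-SVP, in electronic energy, the D3(BJ) dispersion term moves the barrier, counted from the minimum at the reactant end of the path, by 0.2 kcal/mol, which counts as about the same.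

Next we change to the two levels with the other basis set, one at a time. For the vinyl shift, going from B3LYP-D3(BJ)/def2-SVP to M06-2X/def2-TZVP//B3LYP-D3(BJ)/def2-SVP, in electronic energy in the gas phase, moves the barrier, counted from the minimum at the reactant end of the path, by 0.1 kcal/mol, which counts as about the same.

For the remaining level in our list, going from B3LYP-D3(BJ)/def2-SVP to ωB97M-V/def2-TZVP//B3LYP-D3(BJ)/def2-SVP, in electronic energy in the gas phase, moves the barrier, counted from the minimum at the reactant end of the path, by 0.3 kcal/mol, which counts as about the same.

With the shifts on the board we can write the barriers beside them. For this migration of the vinyl group, the barrier in electronic energy above the minimum at the reactant end of the path in the gas phase, always with the saddle point and the minima on both sides as optimised at B3LYP-D3(BJ)/def2-SVP, comes to 14.8 kcal/mol at B3LYP-D3(BJ)/def2-SVP, 14.6 kcal/mol at B3LYP/def2-SVP, 14.7 kcal/mol at M06-2X/def2-TZVP and 14.5 kcal/mol at ωB97M-V/def2-TZVP.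

The reaction energies get their own corner of the board. How much energy separates the two minima? At the geometry's own level the calculation gives a -67.0 kcal/mol reaction energy in electronic energy between the minima at the two ends of the path at B3LYP-D3(BJ)/def2-SVP in the gas phase.

With the dispersion term left out we have a -66.7 kcal/mol reaction energy in electronic energy between the minima at the two ends of the path at B3LYP/def2-SVP//B3LYP-D3(BJ)/def2-SVP in the gas phase.

The next single point yields a -67.2 kcal/mol reaction energy in electronic energy between the minima at the two ends of the path at M06-2X/def2-TZVP//B3LYP-D3(BJ)/def2-SVP in the gas phase.

And the final entry for this vinyl shift is a -67.9 kcal/mol reaction energy in electronic energy between the minima at the two ends of the path at ωB97M-V/def2-TZVP//B3LYP-D3(BJ)/def2-SVP in the gas phase.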